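`COC(=O)[N:6]=[N+:5]=[N-:3].CCC(=O)/[CH:9]=[CH:7]\C`

Two bonds have to be made in this step, N6-C7 and N3-C9, and both can be read straight from the reaction as drawn: `COC(=O)[N:6]=[N+:5]=[N-:3].CCC(=O)/[CH:9]=[CH:7]\C>>CCC(=O)[C@@H:9]1[N:3]=[N:5][N:6](C(=O)OC)[C@@H:7]1C`. As drawn, from left to right, this step is a 1,3-dipolar cycloaddition of an azide to an alkene. On the left, N6 carries the methoxycarbonyl group and stands at one end of the chain of nitrogens N6, N5, N3, with a formal positive charge on N5 and a formal negative charge on N3. The partner holds the double bond C7-C9, with a methyl group on C7 and a propanoyl group on C9. On the right, both formal charges are gone. C7-C9 drops to a single bond. N6-N5 drops to a single bond. N5-N3 is drawn double on both sides. N6 is now bonded to C7 and N3 to C9, so the three nitrogens and the two carbons are closed into one ring.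

The saddle point between these two sides and the minima on both of them were optimised at B3LYP-D3(BJ)/def2-SVP. At that saddle point the reacting atoms form a ring of five atoms, and the non-reacting carbonyl group on C9 is s-cis: its oxygen lies on the same side of its bond to C9 as the double bond C7-C9. The other two levels, M06-2X/def2-TZVP and ωB97X-D/6-311+G(d,p), are single points on those geometries. What this case can show is bounded by these three levels and this one saddle point. How high is the barrier at each of them, and how far apart do the numbers lie? What does each level give for the reaction energy?

Unless the sentence names something else, read every energy as electronic energy at B3LYP-D3(BJ)/def2-SVP in the gas phase and every barrier as measured from the separated molecules. The shifts come ahead of the barriers themselves. The calculation finds that going from B3LYP-D3(BJ)/def2-SVP to M06-2X/def2-TZVP//B3LYP-D3(BJ)/def2-SVP, in electronic energy in the gas phase, raises the barrier, counted from the separated molecules, by 9.4 kcal/mol. Turning to the other single-point level, the calculation shows that going from B3LYP-D3(BJ)/def2-SVP to ωB97X-D/6-311+G(d,p)//B3LYP-D3(BJ)/def2-SVP, in electronic energy in the gas phase, raises the barrier, counted from the separated molecules, by 6.0 kcal/mol. With both shifts stated, the barriers can be set side by side. In the calculation, on the geometries optimised at B3LYP-D3(BJ)/def2-SVP, the saddle point's and those of the minima on both sides, the barrier in electronic energy above the separated molecules in the gas phase comes to 11.1 kcal/mol at B3LYP-D3(BJ)/def2-SVP, 20.5 kcal/mol at M06-2X/def2-TZVP and 17.1 kcal/mol at ωB97X-D/6-311+G(d,p).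

The remaining question concerns the two ends of the step, the separated reactants and the separated product. The step carries a reaction energy that comes to -26.9 kcal/mol in electronic energy between the separate, relaxed molecules of the two sides at B3LYP-D3(BJ)/def2-SVP in the gas phase. Next stands a reaction energy that comes to -27.2 kcal/mol in electronic energy between the separate, relaxed molecules of the two sides at M06-2X/def2-TZVP//B3LYP-D3(BJ)/def2-SVP in the gas phase. Closing the series is a reaction energy that comes to -30.5 kcal/mol in electronic energy between the separate, relaxed molecules of the two sides at ωB97X-D/6-311+G(d,p)//B3LYP-D3(BJ)/def2-SVP in the gas phase.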